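`CC(C)C[C:5]1=[CH:7][CH2:6]N(C)[CH2:3]1`

A: Start with the ring as drawn. It has five members: a nitrogen, C3, C5, C7 and C6. The nitrogen carries a methyl group and sits between C3 and C6. Each of those two carbons holds two hydrogens, and we name one of each pair after its carbon: H3 on C3, H6 on C6.

B: So both named hydrogens stand on carbons next to the nitrogen. Where is the isobutyl group?

A: On C5, which is bonded to C3. The ring double bond runs from C5 to C7, and C7, with one hydrogen of its own, is joined to C6. The reaction as drawn is `CC(C)C[C:5]1=[CH:7][CH2:6]N(C)[CH2:3]1>>CC(C)C[c:5]1[cH:7][cH:6]n(C)[cH:3]1.[H][H]`.

B: What kind of step is that?

A: As drawn, from left to right, this step is a loss of dihydrogen from a five-membered ring (a 1,4-elimination across the ring).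

B: Which bonds change, and by what measure do we follow them?

A: Bond orders are Wiberg bond orders in the IAO basis. H6-H3 forms, and H6-C6 and C3-H3 break. In the ring, C7-C5 drops to a single bond, while C6-C7 and C5-C3 gain double-bond character. On the right-hand side the methyl group is still on the nitrogen and the isobutyl group is still on C5.

B: What would one expect from the structures alone, with no number in hand?

A: The forecaster reasoned that the two hydrogens should pair up as they leave, and the forecaster pictured the ring electrons reorganizing in the same event. It expected one concerted stage with no intermediate or shoulder.

B: And the height of the climb?

A: The forecaster reasoned that two carbon-hydrogen bonds must be broken to a large extent before the new bond and the new ring pay anything back. It thought that the nitrogen lone pair and the methyl group would help by weakening the neighbouring carbon-hydrogen bonds. The forecaster also thought that the gain from the new ring should lower the barrier.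

B: What about the sequence of the bond changes?

A: The forecaster reasoned that H6-H3 would form only once both hydrogens had largely left their carbons. So C3-H3 should change before H6-H3.

B: And the place of the transition state on the path?

A: The forecaster thought that the new ring and the release of a gaseous molecule should roughly balance the cost of the two broken bonds. It concluded that the transition state should sit near the middle of the path.

B: Then let us walk along the path. What are the energies counted from?

A: Barriers are counted from the minimum at the reactant end of the path; unless something else is named they are given in electronic energy, in the gas phase, at B3LYP-D3(BJ)/def2-SVP. Watch the distance between H6 and H3 and the two carbon-hydrogen bonds that are to break: 5% into the stretch of the path in which the bonds change, the electronic energy at B3LYP-D3(BJ)/def2-SVP in the gas phase stands at 21.9 kcal/mol above the minimum at the reactant end of the path; H6-H3 is 1.67 Å long (bond order 0.05), H6-C6 is 1.20 Å long (0.85), C3-H3 is 1.20 Å long (0.84).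

B: Where does the transition state lie?

A: The transition state comes at 35% of the stretch of the path in which the bonds change.

B: How high is it?

A: The calculation finds a barrier of 45.6 kcal/mol in electronic energy above the minimum at the reactant end of the path at B3LYP-D3(BJ)/def2-SVP in the gas phase. Beside it stands a barrier of 47.9 kcal/mol in electronic energy above the minimum at the reactant end of the path at ωB97M-V/def2-TZVP//B3LYP-D3(BJ)/def2-SVP in the gas phase. The blind forecast of 41.0 kcal/mol for the barrier in electronic energy above the minimum at the reactant end of the path at B3LYP-D3(BJ)/def2-SVP in the gas phase came out 4.6 kcal/mol too low.

B: And its position?

A: Judging the saddle point by its place on the path, the blind forecast that the transition state would be central holds: judged by how far the bond changes have come, the transition state is central.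

B: Do the bonds change together or one after the other?

A: Take the two bonds that break: along the path H6-C6 and C3-H3 change together, and H6-C6 and C3-H3 are about equally far along at the transition state. C3-H3 is half changed at 36% of the stretch of the path in which the bonds change, and H6-H3 is half changed at 41% of that stretch. Along the path H6-C6 and H6-H3 change together. The blind forecast that C3-H3 would change before H6-H3 along the path does not hold: along the path C3-H3 and H6-H3 change together.

B: How many stages does the path have?

A: The forecast that the path would run in one stage holds: the path runs in one stage.

B: What stands on the far side of the saddle point?

A: Look again at H6-H3 and the two breaking bonds: 76% into the stretch of the path in which the bonds change, the electronic energy at B3LYP-D3(BJ)/def2-SVP in the gas phase stands at 25.6 kcal/mol above the minimum at the reactant end of the path; H6-H3 is 0.78 Å long (bond order 0.86), H6-C6 is 1.94 Å long (0.09), C3-H3 is 1.93 Å long (0.09). The point at 76% of that stretch is not the path's end: its energy stands 21.3 kcal/mol above the minimum at the product end of the path. The step comes out with a 4.3 kcal/mol reaction energy in electronic energy between the minima at the two ends of the path at B3LYP-D3(BJ)/def2-SVP in the gas phase.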